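The bonds to be made and broken in `N#C[C:4]1=[C:1](C#N)[C@H:6]2[CH2:8][CH2:7][C@@H:11]1[CH:10]=[C:3]2c1cc(F)cc(F)c1>>N#C[c:4]1[c:1](C#N)[cH:6][c:3](-c2cc(F)cc(F)c2)[cH:10][cH:11]1.[CH2:8]=[CH2:7]` can be named at once: C6-C8 and C11-C7 break, and no bond forms between atoms that stand apart in the reactant. Everything else in the step is a change of order in bonds already present. The reactant is a bicyclic structure with C6 and C11 as its bridgeheads, joined by three two-carbon bridges: C1 and C4, C3 and C10, C8 and C7. Each pair of bridges makes a six-membered ring, so three such rings can be counted in the drawing. The bridge of C1 and C4 holds a double bond, and each of these two carbons bears a cyano group. The bridge of C3 and C10 also holds a double bond; C3 bears the difluorophenyl group and C10 a hydrogen. The third bridge, C8 and C7, is two methylene groups joined by a single bond.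

Cutting C6-C8 and C11-C7 frees that third bridge as ethene, `[CH2:8]=[CH2:7]`, and C7-C8 rises to a double bond. C6 and C11 each keep their hydrogen and end with two ring neighbours. What remains is the ring of C1, C4, C11, C10, C3 and C6, the six-membered ring of `N#C[c:4]1[cH:11][cH:10][c:3](-c2cc(F)cc(F)c2)[cH:6][c:1]1C#N`. In that ring C6-C1, C6-C3, C4-C11 and C11-C10 gain double-bond character, while C1-C4 and C10-C3, the two ring double bonds of the reactant, become ring bonds of the product. The substituents stay where they were: the cyano groups on the neighbours C1 and C4, the difluorophenyl group on C3. The two bonds to be cut differ as drawn: C6 stands next to C3, which bears the difluorophenyl group, and C11 stands next to C10, which bears hydrogen. The question left is how high the saddle point of this fragmentation lies.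

Energies are electronic, at B3LYP-D3(BJ)/def2-SVP; the barrier is counted from the minimum at the reactant end of the path; each number in a solvent rests on single points at the gas-phase geometries and is set against the gas phase; 0.5 kcal/mol or less counts as about the same. For this fragmentation the calculation finds a barrier of 31.0 kcal/mol in the gas phase. The conductor-like model lowers the barrier by 1.0 kcal/mol in acetonitrile and lowers it by 0.5 kcal/mol in toluene: the second counts as about the same as in the gas phase. SMD lowers the barrier by 0.2 kcal/mol in acetonitrile and raises it by 0.4 kcal/mol in toluene: both count as about the same as in the gas phase. Between the conductor-like model and SMD the barrier differs most for toluene: by 0.9 kcal/mol, SMD's being the higher. Charges are IAO charges. The labelled atoms are the six ring carbons C1, C3, C4, C6, C10 and C11 and the two bridge carbons C7 and C8, and at them C6-C8 and C11-C7 break, C7-C8 rises to a double bond, C6-C1, C6-C3, C4-C11 and C11-C10 gain double-bond character, and C1-C4 and C10-C3 become ring bonds of the product. The labelled atoms bear about as much charge, whatever its sign, at the transition state as at the reactant end of the path. Of every 100 steps computed alike whose labelled atoms bear about as much charge, signs aside, at the transition state, acetonitrile in the conductor-like model lowers the barrier in 46, leaves it about the same in 36 and raises it in 18: this step is one of the 46 with the lower barrier; in SMD acetonitrile leaves this step's barrier about the same.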